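Two molecules enter the step: `C/[CH:8]=[CH:5]/[CH:3]=[CH2:6].Brc1ccc(C[CH:9]=[O:1])cc1>>C[C@@H:8]1[CH:5]=[CH:3][CH2:6][C@@H:9](Cc2ccc(Br)cc2)[O:1]1`. In the first partner, the four-carbon chain C8, C5, C3, C6 has a methyl group on C8, while C6 is a plain methylene end and the inner carbons C5 and C3 carry only hydrogen. In the second partner, C9 is an aldehyde carbon. Beside it stands a methylene group that leads to a para-bromophenyl ring, and O1 carries no substituent at all. The drawn product keeps both groups where they were: the methyl group on C8, the bromobenzyl group on C9. Two bonds form, C6-C9 and C8-O1, and a ring of six atoms results, made up of O1, C8, C5, C3, C6 and C9. C3-C5 rises to a double bond. C5-C8, C6-C3 and C9-O1 each drop to a single bond.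

The step drawn here, read from left to right, is a hetero-Diels-Alder reaction of a diene with a heterodienophile.

The saddle point and the minima on both sides were optimised at B3LYP-D3(BJ)/def2-SVP, and every other level is a single point on those geometries. At the saddle point the reacting atoms form a ring of six atoms, and its shape is exo. How high is the barrier at the level of the geometry? And what does each single point do to that number?

Unless something else is named, barriers are counted from the separated molecules and given in electronic energy, in the gas phase, at B3LYP-D3(BJ)/def2-SVP.

Beginning with the single point that keeps the basis set of the geometry's level, set against B3LYP-D3(BJ)/def2-SVP, B3LYP/def2-SVP//B3LYP-D3(BJ)/def2-SVP raises the barrier, counted from the separated molecules, by 10.4 kcal/mol; both barriers are in electronic energy in the gas phase. With another functional and another basis set, set against B3LYP-D3(BJ)/def2-SVP, M06-2X/6-31G(d)//B3LYP-D3(BJ)/def2-SVP raises the barrier, counted from the separated molecules, by 2.3 kcal/mol; both barriers are in electronic energy in the gas phase. The next functional brings a further case: set against B3LYP-D3(BJ)/def2-SVP, PBE0-D3(BJ)/def2-TZVP//B3LYP-D3(BJ)/def2-SVP raises the barrier, counted from the separated molecules, by 1.1 kcal/mol; both barriers are in electronic energy in the gas phase. For the last of these single points, set against B3LYP-D3(BJ)/def2-SVP, ωB97M-V/def2-TZVP//B3LYP-D3(BJ)/def2-SVP raises the barrier, counted from the separated molecules, by 5.6 kcal/mol; both barriers are in electronic energy in the gas phase.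

Now the barriers themselves, level by level, in the same order. With the saddle point and the minima on both sides kept as optimised at B3LYP-D3(BJ)/def2-SVP, the barrier in electronic energy above the separated molecules in the gas phase comes to 15.2 kcal/mol at B3LYP-D3(BJ)/def2-SVP, 25.6 kcal/mol at B3LYP/def2-SVP, 14.2 kcal/mol at B3LYP-D3(BJ)/6-31G(d), 17.5 kcal/mol at M06-2X/6-31G(d), 16.3 kcal/mol at PBE0-D3(BJ)/def2-TZVP and 20.8 kcal/mol at ωB97M-V/def2-TZVP.

Now the reaction energies, for the same two sides of the step. The calculation assigns the step a -28.3 kcal/mol reaction energy at B3LYP-D3(BJ)/def2-SVP in the gas phase, in electronic energy, between the separate, relaxed molecules of the two sides. Two single points on the same minima give a -20.7 kcal/mol reaction energy at B3LYP/def2-SVP//B3LYP-D3(BJ)/def2-SVP in the gas phase, in electronic energy, between the separate, relaxed molecules of the two sides and a -28.5 kcal/mol reaction energy at B3LYP-D3(BJ)/6-31G(d)//B3LYP-D3(BJ)/def2-SVP in the gas phase, in electronic energy, between the separate, relaxed molecules of the two sides. The next two functionals come with a -35.1 kcal/mol reaction energy at M06-2X/6-31G(d)//B3LYP-D3(BJ)/def2-SVP in the gas phase, in electronic energy, between the separate, relaxed molecules of the two sides and a -31.2 kcal/mol reaction energy at PBE0-D3(BJ)/def2-TZVP//B3LYP-D3(BJ)/def2-SVP in the gas phase, in electronic energy, between the separate, relaxed molecules of the two sides. The final single point gives a -29.5 kcal/mol reaction energy at ωB97M-V/def2-TZVP//B3LYP-D3(BJ)/def2-SVP in the gas phase, in electronic energy, between the separate, relaxed molecules of the two sides.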